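Student: In `C=[C:6]=[CH:2][CH:5](N)[CH:3]=O>>C=[C:6]([CH:3]=O)/[CH:2]=[CH:5]\N`, how does the formyl group get from C5 to C6, and how high is the climb?

Start with what the drawing of `C=[C:6]=[CH:2][CH:5](N)[CH:3]=O` shows. C5 is a saturated carbon that carries the amino group, the formyl carbon C3 and the allene end C2. C6 is the middle carbon of the allene, joined to C2 on one side and to a terminal methylene on the other. In the product `C=[C:6]([CH:3]=O)/[CH:2]=[CH:5]\N` the formyl carbon sits on C6. So C3-C5 breaks and C6-C3 forms. C2-C5 rises to a double bond, and C6-C2 drops to a single bond. The reacting atoms C3, C5, C2 and C6 make a ring of four atoms at the transition state.

What would one expect from the structures alone? A forecaster who saw no numbers reasoned that the lone pair of the amino group should weaken the bond from C5 to the formyl carbon as that bond stretches. It reasoned that the departing carbon would be supported by its own carbonyl group. The forecaster thought that the middle allene carbon would readily accept a new partner once the formyl carbon was loosened. The breaking was therefore expected to run ahead of the making. Since the two changes should be so staggered, the forecaster expected two recognizable stages joined through a single transition state. The forecaster argued that a shift through four centres should be costly, since the migrating carbon could not bond well to both ends at once, and that the amine would only partly compensate. The forecaster judged that a downhill step with bond breaking already advanced should put the transition state midway.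

Now follow the path itself. Two conventions come before the numbers: what follows is electronic energy at B3LYP-D3(BJ)/def2-SVP in the gas phase wherever nothing else is named, with each barrier counted from the minimum at the reactant end of the path. Also, by bond order is meant the Wiberg bond order in the IAO basis, by charge the IAO charge.

Look at the top of the path, where C3 stands between its old partner and its new one: 43% into the stretch of the path in which the bonds change, the electronic energy at B3LYP-D3(BJ)/def2-SVP in the gas phase stands at 49.8 kcal/mol above the minimum at the reactant end of the path; C6-C3 is 2.12 Å long (bond order 0.35), C3-C5 is 2.11 Å long (0.30). The calculation gives a barrier of 49.8 kcal/mol in electronic energy above the minimum at the reactant end of the path at B3LYP-D3(BJ)/def2-SVP in the gas phase. Beside it, on the same geometries, stands a barrier of 55.9 kcal/mol in electronic energy above the minimum at the reactant end of the path at ωB97M-V/def2-TZVP//B3LYP-D3(BJ)/def2-SVP in the gas phase. On the height: the blind forecast of 38.0 kcal/mol for the barrier in electronic energy above the minimum at the reactant end of the path at B3LYP-D3(BJ)/def2-SVP in the gas phase came out 11.8 kcal/mol too low.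

Where does this point lie among the bond changes? On the position: the blind forecast that the transition state would be central holds: judged by how far the bond changes have come, the transition state is central.

Which of the two bonds to C3 moves sooner? On the sequence: the forecast that C3-C5 would change before C6-C3 along the path holds: along the path C3-C5 changes before C6-C3.

Does that stagger split the path into parts? On the shape: the forecast that the path would run in two stages does not hold: the path runs in one stage.

Finally, look at the product end, where the formyl carbon has settled on the middle carbon of the former allene: 99% into the stretch of the path in which the bonds change, the electronic energy at B3LYP-D3(BJ)/def2-SVP in the gas phase stands at -1.0 kcal/mol above the minimum at the reactant end of the path; C6-C3 is 1.53 Å long (bond order 0.94), C3-C5 is 2.73 Å long (0.03).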